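`COC/[C:1]([CH:10]=[CH2:7])=[CH:4]/[CH:2]=[CH:3]\[CH3:6]`

I start with what sits at the ends of the chain. C6 is a methyl carbon bonded to C3, and it carries H6. C7 is a terminal methylene carbon bonded to C10. The methoxymethyl group stands on C1, next to C10 and C4. I write the step down: `COC/[C:1]([CH:10]=[CH2:7])=[CH:4]/[CH:2]=[CH:3]\[CH3:6]>>COC[C:1](=[CH:10]/[CH3:7])/[CH:4]=[CH:2]\[CH:3]=[CH2:6]`.

As drawn, from left to right, this step is a [1,7]-sigmatropic hydrogen shift.

I commit to the bonds. H6-C6 breaks. H6-C7 forms. I count the chain: C6, C3, C2, C4, C1, C10, C7. That makes seven carbons. C6-C3 rises to a double bond. C2-C4 rises to a double bond. C1-C10 rises to a double bond. C3-C2 drops to a single bond. C4-C1 drops to a single bond. C10-C7 drops to a single bond.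

Now I take up the forecaster's reasoning. The forecaster pictured the triene coiling into a helix. It reasoned that the two ends would meet across the hydrogen in that coil. It thought the helix would cost conformational freedom and twist the double bonds partly out of conjugation. It expected the barrier to carry that cost. The forecaster reasoned that substitution and conjugation would be essentially preserved between the two trienes. It expected a step slightly downhill, because it mistakenly thought the new arrangement should relieve a cis-disposed methyl; in the drawn product the new methyl, C7, is cis to C4, just as C6 was.

I need a convention before any number. The level is ωB97M-V/def2-TZVP//B3LYP-D3(BJ)/def2-SVP in the gas phase and the energies are given in electronic energy, unless something else is named; a barrier is counted from the reactant at its lowest located minimum. The calculation gives a barrier in electronic energy above the reactant at its lowest located minimum at ωB97M-V/def2-TZVP//B3LYP-D3(BJ)/def2-SVP in the gas phase that comes to 28.6 kcal/mol. The blind forecast of 27.0 kcal/mol for the barrier in electronic energy above the reactant at its lowest located minimum at ωB97M-V/def2-TZVP//B3LYP-D3(BJ)/def2-SVP in the gas phase lies 1.6 kcal/mol under the calculated value and counts as a hit.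

I go on to zero-point energy and reach a barrier in electronic energy with zero-point energy above the reactant at its lowest located minimum at ωB97M-V/def2-TZVP//B3LYP-D3(BJ)/def2-SVP in the gas phase that comes to 26.0 kcal/mol. Enthalpy comes next, with a barrier in enthalpy above the reactant at its lowest located minimum at ωB97M-V/def2-TZVP//B3LYP-D3(BJ)/def2-SVP in the gas phase that comes to 25.0 kcal/mol. For free energy I get a barrier in free energy (harmonic, 1 atm) above the reactant at its lowest located minimum at ωB97M-V/def2-TZVP//B3LYP-D3(BJ)/def2-SVP in the gas phase that comes to 27.6 kcal/mol. I treat the low modes after Grimme and arrive at a barrier in free energy (low modes after Grimme, 1 atm) above the reactant at its lowest located minimum at ωB97M-V/def2-TZVP//B3LYP-D3(BJ)/def2-SVP in the gas phase that comes to 27.4 kcal/mol.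

A standard state fixes the reference concentration of each dissolved species, and its free energy is quoted at that concentration. I switch the standard state and find a barrier in free energy (harmonic, 1 M) above the reactant at its lowest located minimum at ωB97M-V/def2-TZVP//B3LYP-D3(BJ)/def2-SVP in the gas phase that comes to 27.6 kcal/mol. With the Grimme low modes I find a barrier in free energy (low modes after Grimme, 1 M) above the reactant at its lowest located minimum at ωB97M-V/def2-TZVP//B3LYP-D3(BJ)/def2-SVP in the gas phase that comes to 27.4 kcal/mol.

Now I keep the geometries and change the level. On the geometries optimised at B3LYP-D3(BJ)/def2-SVP, the saddle point's and those of the minima on both sides, the barrier in electronic energy above the reactant at its lowest located minimum in the gas phase comes to 22.8 kcal/mol at B3LYP-D3(BJ)/def2-SVP, 26.3 kcal/mol at M06-2X/6-31G(d), 22.4 kcal/mol at PBE0-D3(BJ)/def2-TZVP, 25.9 kcal/mol at ωB97X-D/6-311+G(d,p) and 28.6 kcal/mol at ωB97M-V/def2-TZVP. I set each beside the geometry's own level. I see that going from B3LYP-D3(BJ)/def2-SVP to M06-2X/6-31G(d)//B3LYP-D3(BJ)/def2-SVP, in electronic energy in the gas phase, raises the barrier, counted from the reactant at its lowest located minimum, by 3.5 kcal/mol. I also note that going from B3LYP-D3(BJ)/def2-SVP to PBE0-D3(BJ)/def2-TZVP//B3LYP-D3(BJ)/def2-SVP, in electronic energy in the gas phase, moves the barrier, counted from the reactant at its lowest located minimum, by 0.4 kcal/mol, which counts as about the same. And going from B3LYP-D3(BJ)/def2-SVP to ωB97X-D/6-311+G(d,p)//B3LYP-D3(BJ)/def2-SVP, in electronic energy in the gas phase, raises the barrier, counted from the reactant at its lowest located minimum, by 3.1 kcal/mol.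

The path closes with a -1.1 kcal/mol reaction energy in electronic energy between the minima at the two ends of the path at ωB97M-V/def2-TZVP//B3LYP-D3(BJ)/def2-SVP in the gas phase. I also have a -1.1 kcal/mol reaction energy in electronic energy between the minima at the two ends of the path at B3LYP-D3(BJ)/def2-SVP in the gas phase. The two sides stand at a 2.5 kcal/mol reaction energy in electronic energy between the separate, relaxed molecules of the two sides at ωB97M-V/def2-TZVP//B3LYP-D3(BJ)/def2-SVP in the gas phase. The blind forecast of -1.0 kcal/mol for the reaction energy in electronic energy between the separate, relaxed molecules of the two sides at ωB97M-V/def2-TZVP//B3LYP-D3(BJ)/def2-SVP in the gas phase lies 3.5 kcal/mol under the calculated value.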